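On seeing `C[C:6](=O)[C:7](=[O:5])[CH:8]=[O:2]`, the forecaster thought of a carbon monoxide extrusion from the middle carbonyl of three carbonyl groups in a row. The drawn structures support the bookkeeping. C7 stands between the acetyl carbon C6 and the aldehyde carbon C8 and carries the oxygen O5. In the products C7 and O5 leave as `[C-:7]#[O+:5]`, while the remainder appears as `[CH-:8]=[O+:2][C:6](C)=O`. For that to happen, C6-C7 breaks and C7-C8 breaks, and the aldehyde oxygen O2 is joined to the acetyl carbon, meaning that C6-O2 forms. The reacting atoms C6, C7, C8 and O2 make up a ring of four atoms at the transition state.

From this the forecaster reasoned toward the barrier. It reasoned that two carbon-carbon bonds would have to be given up against a single new carbon-oxygen bond. The forecaster judged that the carbene-like product would be costly in energy even with an oxygen next to the carbene carbon. It thought that the flanking carbonyl groups would help only slightly, and it expected the four-membered arrangement to add to the cost. The barrier should therefore stand above what a simple rearrangement would need, in the forecaster's view.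

On geometry, the forecaster expected the step to run against the energy, so that the saddle point should carry product character. It expected C7-C8 to be stretched beyond an ordinary single bond and C6-O2 to be still long but recognisably forming, and it guessed the same distance for both. The forecaster assumed that bond making and bond breaking would be roughly balanced there, and it concluded that the transition state would be central.

The calculation can now be consulted, geometry before energy. The reactant minimum has C7-C8 measuring 1.53 Å at the reactant end of the path and C6-C7 measuring 1.54 Å. The saddle point shows 1.64 Å for C6-O2 and 2.12 Å for C7-C8 and 2.25 Å for C6-C7 at the transition state, and the new bond ends as C6-O2 measuring 1.44 Å at the product end of the path. Between the two carbon-carbon distances, C6-C7 at the transition state, 2.25 Å, is longer than C7-C8, 2.12 Å.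

Distances alone leave open how much bonding remains, and for this question the charges are IAO charges and the bond orders are of Wiberg's kind, in the IAO basis, at B3LYP-D3(BJ)/def2-SVP. The calculation gives C6-O2 with a bond order of 0.59 at the transition state, and for the two departing bonds the bond order of C7-C8 at the transition state, 0.42, is larger than that of C6-C7, 0.24. Expressed as progress, C6-O2 has made 70% of its change in bond order at the transition state, C7-C8 has made 59% of its change in bond order and C6-C7 has made 74% of its change in bond order. For the pair of bonds at the acetyl carbon, at the transition state, C6-C7 and C6-O2 are about equally far along. Over the whole set, the three forming and breaking bonds have made 68% of their change in bond order on average at the transition state, and along the path the bonds change in one stage. The charges can be followed on the same atoms: the calculation gives a charge of 0.35 e on C6 at the reactant end of the path and a charge of 0.22 e on C8, against a charge of 0.49 e on C6 at the transition state and a charge of 0.01 e on C8.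

For the energies a convention is needed: what follows is electronic energy at ωB97M-V/def2-TZVP on geometries from B3LYP-D3(BJ)/def2-SVP in the gas phase wherever nothing else is named, with each barrier counted from the minimum at the reactant end of the path. The calculation gives a 63.4 kcal/mol barrier in electronic energy above the minimum at the reactant end of the path at ωB97M-V/def2-TZVP//B3LYP-D3(BJ)/def2-SVP in the gas phase. The step as a whole comes with a reaction energy of 47.8 kcal/mol in electronic energy between the minima at the two ends of the path at ωB97M-V/def2-TZVP//B3LYP-D3(BJ)/def2-SVP in the gas phase.

What remains is the comparison, item by item. On the height of the barrier, the blind forecast of 58.0 kcal/mol for the barrier in electronic energy above the minimum at the reactant end of the path at ωB97M-V/def2-TZVP//B3LYP-D3(BJ)/def2-SVP in the gas phase came out 5.4 kcal/mol too low. On the new bond, the blind forecast of 1.95 Å for C6-O2 at the transition state came out 0.31 Å too long. On the bond between the central carbon and the aldehyde carbon, the forecast of 1.95 Å for C7-C8 came out 0.17 Å too short. On the position of the saddle point along the path, the blind forecast that the transition state would be central does not hold: this is a late transition state.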